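`c1ccc([CH2:5]/[CH:4]=[CH:1]\[CH:7]=[CH2:6])cc1>>c1ccc(/[CH:5]=[CH:4]/[CH:1]=[CH:7]\[CH3:6])cc1`

`C[CH2:5]/[CH:4]=[CH:1]\[CH:7]=[CH2:6]>>C/[CH:5]=[CH:4]/[CH:1]=[CH:7]\[CH3:6]`

The two reactions drawn here belong to one class: read from left to right, each is a [1,5]-sigmatropic hydrogen shift.

One swap separates the two reactants: the group on C5 is phenyl in the phenyl member and methyl in the methyl member, and the rest of the drawing is identical. Each reactant is an open chain of five labelled carbons, running C6, C7, C1, C4, C5. Double bonds are drawn at C7-C6 and C4-C1, which makes it a conjugated diene with a methylene end at C6. C5 is the saturated carbon at the opposite end of the chain, and it carries two hydrogens, one of them H5. The C4-C1 double bond is drawn cis, with C5 and C7 on one side.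

The bond changes are the same in both reactions: H5-C6 forms and H5-C5 breaks. C5-C4 rises to a double bond, C4-C1 drops to a single bond, C1-C7 rises to a double bond and C7-C6 drops to a single bond. The varied group sits directly on C5, an atom that loses a bond. Each product is again a conjugated diene, with C6 now a methyl end, C5-C4 drawn trans and C1-C7 drawn cis. The phenyl member's product keeps its phenyl group on C5, and the methyl member's product is a six-carbon chain with a methyl group at each end.

Both kinds of energy rest on the geometries computed at B3LYP-D3(BJ)/def2-SVP, and the harmonic frequencies are computed there too; a gap is called only where it is larger than 1.0 kcal/mol; the barriers are given at B3LYP-D3(BJ)/def2-SVP, in the gas phase, all of them; either member's barrier starts from the reactant at its lowest located minimum; a free energy here means 298.15 K and an ideal gas at 1 atm for every molecule. In electronic energy, the phenyl member has a barrier of 31.1 kcal/mol and the methyl member one of 34.5 kcal/mol: the two lie 3.4 kcal/mol apart, and the phenyl member has the lower barrier. The phenyl member's barrier stands at 29.9 kcal/mol and the methyl member's at 32.6 kcal/mol in free energy: the two lie 2.7 kcal/mol apart, and the phenyl member has the lower barrier. Between electronic energy and free energy the two barriers move by -1.2 kcal/mol (the phenyl member) and -1.9 kcal/mol (the methyl member); the gap between the two, counted as the methyl member's barrier less the phenyl member's, changes from +3.4 kcal/mol to +2.7 kcal/mol, by 0.7 kcal/mol. Among 146 counted pairs that 105 reactions of the class form, barriers move by 1.7 kcal/mol in the median, gaps by 0.3 kcal/mol, each taken without its sign; in eight of ten pairs the gap moves by 0.8 kcal/mol at most; the order that is called in electronic energy, in 58 pairs, stands in free energy in 53, is turned round in none and is too close to call in 5; the count takes in this pair too. Where a further pair of the class comes in, the gap in electronic energy stands for the gap in free energy, give or take 0.8 kcal/mol in eight cases of ten; a barrier by itself moves by 1.7 kcal/mol in the median, at least twice as far as a gap (0.3 kcal/mol); the 0.8 kcal/mol comes from the spread of the gaps' moves and says nothing of the error of the harmonic treatment. Here the gap moves by 0.7 kcal/mol, which is within the allowance of 0.8 kcal/mol; and the order stands: the lower barrier is the phenyl member's in electronic energy and in free energy.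

How often such an estimate holds was counted on some computed cases of the class; for further cases it may hold less often.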